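Right, look at what the two paths share before you look at anything else. Both start from the same pair of molecules, `[CH:3]#[N+:4][S-:5]` and `C[C:1](C)=[CH:6]c1ccc(Br)cc1`. One is a chain of three heavy atoms: C3 carries one hydrogen and a triple bond to N4, N4 has a formal positive charge, and S5 at the other end has a formal negative charge. The other is an alkene: C1 carries the two methyl groups, C6 carries one hydrogen and the bromophenyl ring, and a double bond joins C1 and C6. Both products are five-membered rings that hold one sulfur, one nitrogen and three carbons. On both paths, C3-N4 drops to a double bond and C1-C6 drops to a single bond.

So where is the fork? The chain has two ends and the double bond has two ends, and you can pair them in two ways. On the path named methyl-bearing carbon at carbon, C3-C1 and S5-C6 are the new bonds, as you see in `[CH:3]#[N+:4][S-:5].C[C:1](C)=[CH:6]c1ccc(Br)cc1>>C[C:1]1(C)[CH:3]=[N:4][S:5][C@@H:6]1c1ccc(Br)cc1`. That gives `C[C:1]1(C)[CH:3]=[N:4][S:5][C@@H:6]1c1ccc(Br)cc1`, where sulfur is bonded to the carbon with the bromophenyl ring. On the path named methyl-bearing carbon at sulfur, the pairing is crossed: C3-C6 and S5-C1 are the new bonds, as in `[CH:3]#[N+:4][S-:5].C[C:1](C)=[CH:6]c1ccc(Br)cc1>>C[C:1]1(C)[S:5][N:4]=[CH:3][C@H:6]1c1ccc(Br)cc1`. That gives `CC1(C)SN=C[C@H]1c1ccc(Br)cc1`, where sulfur is bonded to the carbon with the two methyl groups.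

What is open? How far have the new bonds come at each transition state? How high is each barrier? And what tells the two transition states apart?

Take them in turn, and fix the measure for the bonds. By bond order is meant the Wiberg bond order in the IAO basis, by charge the IAO charge, at B3LYP-D3(BJ)/def2-SVP. Follow the pairing of C3 with C1 and S5 with C6: on average the two forming bonds stand at 25% of their change in bond order at the transition state of the methyl-bearing carbon at carbon path. Now the crossed pairing, C3 with C6 and S5 with C1: on average the two forming bonds stand at 27% of their change in bond order at the transition state of the methyl-bearing carbon at sulfur path.

How high are these saddle points? You need one convention for that. Unless something else is named, an energy here is an electronic energy at ωB97M-V/def2-TZVP on geometries from B3LYP-D3(BJ)/def2-SVP in the gas phase, and a barrier is counted from the separated molecules. For the two saddle points the calculation has it that from the methyl-bearing carbon at carbon path to the methyl-bearing carbon at sulfur path the barrier in electronic energy above the separated molecules at ωB97M-V/def2-TZVP//B3LYP-D3(BJ)/def2-SVP in the gas phase goes down by 2.0 kcal/mol, from 12.0 kcal/mol to 10.0 kcal/mol. What is the verdict on the fork? The methyl-bearing carbon at sulfur path is favoured over the methyl-bearing carbon at carbon path, of the paths computed.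

Now compare the two transition states, one question at a time. Where on the path do they stand? The transition state is early in both paths. How far have the new bonds come, taken as a mean? The mean share of their change in bond order that the two forming bonds have made at the transition state of the methyl-bearing carbon at carbon path, 25%, and that at the transition state of the methyl-bearing carbon at sulfur path, 27%, are about the same. Do the two new bonds keep pace with each other? The synchronicity at the transition state of the methyl-bearing carbon at carbon path, 0.82, is smaller than that at the transition state of the methyl-bearing carbon at sulfur path, 0.88.

Then the charges. S5 has the formal negative charge in the starting chain, and it meets a different carbon on each path. What does it carry at each saddle point? The charge on S5 at the transition state of the methyl-bearing carbon at carbon path, 0.00 e, is more positive than that at the transition state of the methyl-bearing carbon at sulfur path, -0.03 e. And the two alkene carbons? The calculation has C6 with a charge of -0.13 e at the transition state of the methyl-bearing carbon at carbon path beside C1 with a charge of 0.02 e. Across the fork you find C6 with a charge of -0.18 e at the transition state of the methyl-bearing carbon at sulfur path beside C1 with a charge of 0.07 e.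

What about the two ends of the paths, the ring products? The reaction energy in electronic energy between the separate, relaxed molecules of the two sides at ωB97M-V/def2-TZVP//B3LYP-D3(BJ)/def2-SVP in the gas phase on the methyl-bearing carbon at carbon path, -51.2 kcal/mol, and that on the methyl-bearing carbon at sulfur path, -51.6 kcal/mol, are about the same. One last look goes to the barriers on the level used for the geometries. In the calculation, the barrier in electronic energy above the separated molecules at B3LYP-D3(BJ)/def2-SVP in the gas phase on the methyl-bearing carbon at carbon path, 6.1 kcal/mol, and that on the methyl-bearing carbon at sulfur path, 5.2 kcal/mol, are about the same.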